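`O=[C:4]1[CH2:3][CH:1]=[CH:5][C@H:6](c2ccc(C(F)(F)F)cc2)[O:7]1>>O=[C:4]=[O:7].FC(F)(F)c1ccc(/[CH:6]=[CH:5]\[CH:1]=[CH2:3])cc1`

`N#Cc1ccc([C@@H:6]2[CH:5]=[CH:1][CH2:3][C:4](=O)[O:7]2)cc1>>N#Cc1ccc(/[CH:6]=[CH:5]\[CH:1]=[CH2:3])cc1.O=[C:4]=[O:7]`

Each of the two reactions drawn here, read from left to right, is a retro-hetero-Diels-Alder loss of carbon dioxide from a 3,6-dihydro-2-pyranone to a diene.

Same in both: the starting lactone is a six-membered ring of C4, C3, C1, C5, C6 and O7. C4 is the carbonyl carbon and carries an exocyclic oxygen besides the ring oxygen O7, C3 is a methylene, C1 and C5 are the two alkene carbons, and C6 bears one hydrogen and a phenyl ring and is bonded to C5 and O7. Two ring bonds break in both reactions, C3-C4 and C6-O7, and no bond forms between atoms that were apart. The other four ring bonds change their drawn order in the same step: C3-C1, C5-C6 and O7-C4 each rise to a double bond, and C1-C5 drops to a single bond.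

The one thing changed is the group on C6. In the 4-(trifluoromethyl)phenyl member the phenyl ring carries a trifluoromethyl group para to C6; in the 4-cyanophenyl member it carries a cyano group at that same position. C6 is an atom that loses a bond, the one to O7, and the phenyl ring sits directly on it. The trifluoromethyl or cyano group stands further off, across that ring, and no bond of it changes as drawn.

C4 leaves with O7 and the carbonyl oxygen as carbon dioxide. The chain C3, C1, C5, C6 remains as the diene, with a methylene end at C3 and the substituted phenyl ring on C6, and its C5-C6 double bond is drawn cis.

All barriers here come from one level, B3LYP-D3(BJ)/def2-SVP, in the gas phase; two barriers that lie 1.0 kcal/mol or less apart count as too close to call; no structure is optimised anew for the other kind of energy: geometries and harmonic frequencies are those of B3LYP-D3(BJ)/def2-SVP; for either member a barrier is the height above the reactant at its lowest located minimum; for the free energies every molecule counts as an ideal gas at 1 atm and 298.15 K.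

In electronic energy the calculation gives 38.0 kcal/mol for the 4-(trifluoromethyl)phenyl member and 38.1 kcal/mol for the 4-cyanophenyl member; at 0.1 kcal/mol apart the two are too close to call.

The barriers in free energy are 38.0 kcal/mol for the 4-(trifluoromethyl)phenyl member and 36.1 kcal/mol for the 4-cyanophenyl member, a gap of 1.9 kcal/mol with the 4-cyanophenyl member as the lower.

The 4-(trifluoromethyl)phenyl member's barrier moves by 0.0 kcal/mol from electronic energy to free energy, the 4-cyanophenyl member's by -2.0 kcal/mol; the 4-cyanophenyl member's barrier less the 4-(trifluoromethyl)phenyl member's makes a gap of +0.1 kcal/mol before the change and of -1.9 kcal/mol after, a move of 2.0 kcal/mol.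

Among 387 counted pairs that 306 reactions of the class form, 2.1 kcal/mol is the median size of a barrier's move and 0.5 kcal/mol that of a gap's; eight of ten gaps move by 1.1 kcal/mol or less; of the 267 pairs whose gap is called in electronic energy, the order in free energy is the same in 242, the reverse in 1 and too close to call in 24; this pair is among those counted.

For a further pair of this class, the gap in free energy is estimated as the gap in electronic energy, plus or minus 1.1 kcal/mol in eight cases of ten; the barriers themselves move at least twice as far: 2.1 kcal/mol in the median against 0.5 kcal/mol; these numbers are on the change of the kind of energy alone, not on how true the harmonic treatment is.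

This pair's own move of the gap, 2.0 kcal/mol, lies beyond the 1.1 kcal/mol that covers eight cases of ten; in electronic energy the two are too close to call; in free energy the 4-cyanophenyl member has the lower barrier.

How often such an estimate holds was counted on some computed cases of the class; for further cases it may hold less often.

Outside that comparison, on the same geometries, the more reliable ωB97M-V/def2-TZVP gives electronic barriers of 45.9 kcal/mol for the 4-(trifluoromethyl)phenyl member and 46.1 kcal/mol for the 4-cyanophenyl member.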